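How far along its path does the saddle point of this step lie, and where does that stand among the steps of its class?

Let us begin at the reactant end of the path, before any bond has started to change, and read the whole step as drawn: `CO[C@@:8]1(c2ccncc2)[CH:1]=[CH:3][C:7]1=O>>CO/[C:8](c1ccncc1)=[CH:1]/[CH:3]=[C:7]=O`. The step drawn here, read from left to right, is an electrocyclic ring opening of a cyclobutenone to a vinylketene.

Take the left side of the arrow. The reactant holds a ring of four carbons, and going round it we meet C8, C1, C3 and C7, with C7 joined back to C8. C7 is the carbonyl carbon of the ring: it carries the oxygen and nothing else beyond its two ring neighbours. C1 and C3 share the one carbon-carbon double bond of the ring, and each of them bears a single hydrogen. C8 is the saturated corner of the ring and a stereocentre as drawn. Besides its ring bonds to C1 and C7, it bears two groups: a methoxy group, joined through its oxygen, and a pyridine ring, joined through the carbon opposite the ring nitrogen. Both of these groups therefore sit on a reacting atom, directly beside the carbonyl carbon.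

Now the right side. The product has no four-membered ring. The same four carbons stand in an open chain, C8, C1, C3, C7, and the chain ends in the ketene unit at C7, where that carbon is doubly bonded both to C3 and to its oxygen. C8 keeps the methoxy group and the pyridine ring and is now doubly bonded to C1. C1 and C3 each keep their hydrogen.

Set the two sides against each other and the bond changes can be read off. C7-C8 breaks, and that is where the ring opens. No new bond forms between atoms that were apart. C7-C3 rises to a double bond. C1-C8 rises to a double bond. C3-C1 drops to a single bond. The carbon-oxygen double bond at C7 is drawn the same on both sides. The bond to follow along the path is the breaking one, C7-C8.

Counted from the minimum at the reactant end of the path, the energies are electronic, at B3LYP-D3(BJ)/def2-SVP in the gas phase; how far a bond has come is measured by the share made of its change in Wiberg bond order from end to end of the path. 19.8 kcal/mol up to the saddle point, -9.6 kcal/mol from end to end of the path. The saddle point in numbers: C7-C8 2.14 Å (bond order 0.36). The breaking bond has come 61% of its way at the saddle point; the 632 steps of its class computed alike show a median of 59%, eight of ten between 56% and 63%: this step lies inside that span. Up to a reaction energy of -1.5 kcal/mol, their median, these steps make up the half with the lower reaction energies, with saddle points at a median of 58%; the other half at 60%: in this class the bonds have come less far at the saddle points of the steps with the lower reaction energies; this step is of the half with the lower reaction energies. Beside two other classes computed alike, from the most downhill on, each with its median reaction energy and the median of how far the bonds have come at its saddle points: 67 steps of the kind a diimide reduction of an alkyne: -89.5 kcal/mol, 15%; 251 steps of the kind a [2+2] cycloaddition of two ketenes to a 4-alkylidene beta-lactone (the diketene type): -30.8 kcal/mol, 33%; this step's own class, 632 steps: -1.5 kcal/mol, 59%. In this step's class the bonds have come within 4 points of the class's median in eight of ten or more of the steps: so much to allow for on a next step of the class; less far the lower that next step's reaction energy.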